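The ring in which the bonds change, in `Cl[C:3]1=[CH:7][CH:2]=[CH:1]C1.FC[CH:6]=[O:8]>>FC[C@@H:6]1[C@@H:1]2C[C@@:3](Cl)([CH:7]=[CH:2]2)[O:8]1`, has six atoms at the saddle point: C1, C2, C7, C3, O8 and C6. Its shape is exo.

What do the two partners bring to it? In `Cl[C:3]1=[CH:7][CH:2]=[CH:1]C1` chlorine stands on C3, C3 is double-bonded to C7, and C2 is double-bonded to C1. A methylene carbon links C1 and C3 in the five-membered ring. In `[O:8]=[CH:6]CF` the aldehyde carbon C6 carries a fluoromethyl group and is double-bonded to O8.

Which bonds change between the two sides? C1-C6 forms and C3-O8 forms. C2-C7 rises to a double bond. C1-C2 drops to a single bond, C7-C3 drops to a single bond and C6-O8 drops to a single bond. The product `FC[C@H:6]1[O:8][C@:3]2(Cl)[CH:7]=[CH:2][C@H:1]1C2` holds O8 between C3 and C6.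

As drawn, from left to right, this step is a hetero-Diels-Alder reaction of a diene with a heterodienophile.

Where was the saddle point found? The saddle point and the minima on both sides were optimised at B3LYP-D3(BJ)/def2-SVP in gas phase, and every other level is a single point on those geometries.

What does a change of level do to the barrier of this one saddle point? Unless something else is named, an energy here is an electronic energy at B3LYP-D3(BJ)/def2-SVP in the gas phase and a barrier is counted from the separated molecules. Four other levels stand beside the geometry's own, taken one functional after another and one basis set after another. For the first of the four, set against B3LYP-D3(BJ)/def2-SVP, B3LYP/def2-SVP//B3LYP-D3(BJ)/def2-SVP raises the barrier, counted from the separated molecules, by 7.0 kcal/mol; both barriers are in electronic energy in the gas phase. For a change of basis set, set against B3LYP-D3(BJ)/def2-SVP, B3LYP-D3(BJ)/def2-TZVP//B3LYP-D3(BJ)/def2-SVP raises the barrier, counted from the separated molecules, by 4.1 kcal/mol; both barriers are in electronic energy in the gas phase. For a different functional on the geometry's own basis set, set against B3LYP-D3(BJ)/def2-SVP, ωB97X-D/def2-SVP//B3LYP-D3(BJ)/def2-SVP raises the barrier, counted from the separated molecules, by 3.3 kcal/mol; both barriers are in electronic energy in the gas phase. For the last of the four, where functional and basis set both differ from the geometry's own, set against B3LYP-D3(BJ)/def2-SVP, ωB97M-V/def2-TZVP//B3LYP-D3(BJ)/def2-SVP raises the barrier, counted from the separated molecules, by 4.3 kcal/mol; both barriers are in electronic energy in the gas phase.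

How high is the barrier itself at each level? The calculation starts from a barrier that comes to 13.4 kcal/mol above the separated molecules, in electronic energy at B3LYP-D3(BJ)/def2-SVP in the gas phase. In the order of the shifts, the first entry is a barrier that comes to 20.4 kcal/mol above the separated molecules, in electronic energy at B3LYP/def2-SVP//B3LYP-D3(BJ)/def2-SVP in the gas phase. Next stands a barrier that comes to 17.5 kcal/mol above the separated molecules, in electronic energy at B3LYP-D3(BJ)/def2-TZVP//B3LYP-D3(BJ)/def2-SVP in the gas phase. Then comes a barrier that comes to 16.7 kcal/mol above the separated molecules, in electronic energy at ωB97X-D/def2-SVP//B3LYP-D3(BJ)/def2-SVP in the gas phase. The last entry is a barrier that comes to 17.7 kcal/mol above the separated molecules, in electronic energy at ωB97M-V/def2-TZVP//B3LYP-D3(BJ)/def2-SVP in the gas phase.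

What separates the two sides of the reaction at each of these levels? The computed starting entry is a reaction energy of -12.9 kcal/mol between the separate, relaxed molecules of the two sides, in electronic energy at B3LYP-D3(BJ)/def2-SVP in the gas phase. Again in the order of the shifts, the first entry is a reaction energy of -6.2 kcal/mol between the separate, relaxed molecules of the two sides, in electronic energy at B3LYP/def2-SVP//B3LYP-D3(BJ)/def2-SVP in the gas phase. Next stands a reaction energy of -5.7 kcal/mol between the separate, relaxed molecules of the two sides, in electronic energy at B3LYP-D3(BJ)/def2-TZVP//B3LYP-D3(BJ)/def2-SVP in the gas phase. Then comes a reaction energy of -17.1 kcal/mol between the separate, relaxed molecules of the two sides, in electronic energy at ωB97X-D/def2-SVP//B3LYP-D3(BJ)/def2-SVP in the gas phase. The last entry is a reaction energy of -15.1 kcal/mol between the separate, relaxed molecules of the two sides, in electronic energy at ωB97M-V/def2-TZVP//B3LYP-D3(BJ)/def2-SVP in the gas phase.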